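The reaction as drawn, `C[NH:5][CH:9]=O.N/[CH:6]=[CH:1]\O>>C[NH:5][C@H:1](O)[C@H:6](N)[CH:9]=O`, places a methylamino group on a formyl carbon in one molecule, and an amino group and a hydroxyl group on the two ends of a carbon-carbon double bond in the other. In this step a carbon-carbon bond forms, a carbon-nitrogen bond forms, a carbon-nitrogen bond breaks and a carbon-carbon double bond becomes a single bond; the steps of its class, steps that start from two molecules, taken from a public data set and computed anew, all share this pattern of bonds between the same elements. The class takes in which changing bonds share an atom and leaves out all else in a structure; in size the members go up to 10 non-hydrogen atoms. In the formamide `C[NH:5][CH:9]=O`, N5 carries a methyl group and a hydrogen, C9 carries the carbonyl oxygen and a hydrogen, and N5-C9 is the amide bond. In the alkene `N/[CH:6]=[CH:1]\O`, C6 carries the amino group and a hydrogen, C1 carries the hydroxyl group and a hydrogen, and the amino and hydroxyl groups are drawn cis across C1-C6. In this step C9-C6 forms, joining the formyl carbon to the amino-bearing carbon. N5-C9 breaks, and N5-C1 forms at the hydroxyl-bearing carbon. C1-C6 drops to a single bond. At the saddle point the reacting atoms N5, C9, C6 and C1 form a ring of four atoms. The product `C[NH:5][C@H:1](O)[C@H:6](N)[CH:9]=O` is an open chain in which C1 now bears the hydroxyl group, the methylamino group and a hydrogen, and C6 bears the amino group, the formyl group and a hydrogen, each drawn as a stereocentre. Geometries from B3LYP-D3(BJ)/def2-SVP; on them electronic energies in the gas phase, barriers from the separated molecules. From M06-2X/def2-TZVP to ωB97M-V/def2-TZVP this step's barrier goes from 41.7 kcal/mol to 39.4 kcal/mol: by -2.3 kcal/mol. The class's own record, 217 steps computed alike: a median move of -0.9 kcal/mol, eight of ten from -2.0 kcal/mol to +0.2 kcal/mol: this step lies under the lower end of that span. A median move of -0.9 kcal/mol is less than the scatter around it: the allowance counts for more than the median; take the barrier at M06-2X/def2-TZVP of a next step computed alike and add the median of its class; the barrier at ωB97M-V/def2-TZVP should lie within 1.1 kcal/mol of that: in the class itself that held for eight of ten or more of the steps. Two distances for this step: 2.3 kcal/mol between its barriers at M06-2X/def2-TZVP and at ωB97M-V/def2-TZVP as they stand, 1.4 kcal/mol once the median is added (40.8 kcal/mol): the latter is outside the allowance. This step is one of the 217 steps counted.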